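`CC[CH:9]=[N+:3]=[N-:4].FC(F)[C:2]#[CH:1]`

Five atoms make up the ring in which the bonds change: C9, N3, N4, C2 and C1. Take nothing on trust here, and begin with what the drawing itself can prove. The reaction as drawn is `CC[CH:9]=[N+:3]=[N-:4].FC(F)[C:2]#[CH:1]>>CC[C@H:9]1[N:3]=[N:4][C:2](C(F)F)=[CH:1]1`.

As drawn, from left to right, this step is a 1,3-dipolar cycloaddition of a diazo compound to an alkyne.

Check the left-hand partner atom by atom. C9 carries an ethyl group and one hydrogen, and a double bond joins it to N3. N3 bears the positive formal charge, and N4, at the end of the chain, bears the negative one. In the right-hand partner, C1 carries a hydrogen, C2 carries the difluoromethyl group, and a triple bond joins the two. The two fluorine atoms stay on their carbon on both sides of the arrow.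

Now read the right-hand side of the arrow just as strictly. Two bonds form, C9-C1 and N4-C2, and they close the ring. C9-N3 drops to a single bond. C1-C2, a triple bond on the left of the arrow, stands as a double bond on the right. N3-N4 is drawn double on both sides, so the drawing alone tells nothing about it. C9 ends up with four different neighbours: the ethyl group, a hydrogen, N3 and C1.

A drawing carries no clock and no energy scale. For those, the atoms have to go through the calculation. The setting, unless another is named: electronic energy, B3LYP-D3(BJ)/def2-SVP, the gas phase, with a barrier measured from the complex of the two partners. Bond orders are Wiberg bond orders in the IAO basis.

What separates C9 from C1, and N4 from C2, at a point on the climb? At 24% of the stretch of the path in which the bonds change, the electronic energy at B3LYP-D3(BJ)/def2-SVP in the gas phase is 12.2 kcal/mol above the complex of the two partners, with C9-C1 at 2.32 Å (bond order 0.22), N4-C2 at 2.47 Å (0.15).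

Keep watching C9, C1, N4 and C2 from here on.

Where does the transition state lie? 31% of the stretch of the path in which the bonds change lies before the transition state.

How high is that saddle point, asked of two levels of theory? The climb comes out as a 12.7 kcal/mol barrier at B3LYP-D3(BJ)/def2-SVP in the gas phase, in electronic energy, above the complex of the two partners, with a 13.8 kcal/mol barrier at ωB97M-V/def2-TZVP//B3LYP-D3(BJ)/def2-SVP in the gas phase, in electronic energy, above the complex of the two partners beside it.

How far have the two forming bonds come at the saddle point? The two forming bonds have made 24% of their change in bond order at the transition state, on average: by that measure (under 40% early, over 60% late) it is early; where it lies on the way, in per cent of the stretch, is another measure. The path runs in one stage.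

Are C9-C1 and N4-C2 single bonds in earnest anywhere along the stretch? At 97% of the stretch of the path in which the bonds change, the electronic energy at B3LYP-D3(BJ)/def2-SVP in the gas phase is 40.4 kcal/mol below the complex of the two partners, with C9-C1 at 1.54 Å (bond order 1.00), N4-C2 at 1.56 Å (0.98).

The point at 97% of that stretch is not the path's end: its energy stands 14.0 kcal/mol above the minimum at the product end of the path. The calculation gives a -54.4 kcal/mol reaction energy at B3LYP-D3(BJ)/def2-SVP in the gas phase, in electronic energy, between the minima at the two ends of the path.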